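The forecaster thought first of the two cyano groups on one carbon of the alkene. The step as drawn runs `C[Si](C)(C)[N:9]=[N+:8]=[N-:6].N#C[C:2](C#N)=[CH2:3]>>C[Si](C)(C)[N:9]1[N:8]=[N:6][C:2](C#N)(C#N)[CH2:3]1`. The step drawn here, read from left to right, is a 1,3-dipolar cycloaddition of an azide to an alkene. Partner A is `C[Si](C)(C)[N:9]=[N+:8]=[N-:6]`, which bears N6, N8 and N9, and partner B is `[CH2:3]=[C:2](C#N)C#N`, which bears C2 and C3. C2 bears both cyano groups, C3 is the methylene end, and N9 carries the trimethylsilyl group. Two bonds form, N9-C3 and N6-C2, and they close a ring of five atoms in the product `C[Si](C)(C)N1CC(C#N)(C#N)N=N1`.

What could be said with nothing but these structures in hand? The forecaster reasoned that the two cyano groups should lower the frontier orbitals of partner B. It reasoned that the silyl group should raise the donor orbital of partner A. The forecaster pictured the filled orbital of partner A donating into the empty orbital of partner B. It expected the largest overlap between N9 and C3. N9-C3 should therefore be the short bond at the transition state, and N6-C2 should be the long one. A small orbital gap should give a barrier below that of a typical unactivated azide and alkene. The forecaster reasoned that a strongly exothermic step should have an early transition state. It expected N9-C3 to be partly formed there and N6-C2 to be barely begun.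

Three questions now need numbers: how long the two new bonds are at the saddle point, how far they have come, and how high the climb is. Every number needs its terms fixed, and those terms come here: here the level is ωB97M-V/def2-TZVP//B3LYP-D3(BJ)/def2-SVP in the gas phase, energies are told in electronic energy and a barrier is measured from the complex of the two partners, save where something else is named.

Which pairing of frontier orbitals has the narrower gap? The gap from the HOMO of partner B to the LUMO of partner A at B3LYP-D3(BJ)/def2-SVP, 8.6 eV, is larger than the gap from the HOMO of partner A to the LUMO of partner B at B3LYP-D3(BJ)/def2-SVP, 4.1 eV.

Now the geometry, and the atoms that must meet. The optimised saddle point has N9-C3 at 1.86 Å at the transition state, beside N9-C3 at 1.47 Å at the product end of the path. The blind forecast of 2.02 Å for N9-C3 at the transition state turned out 0.16 Å too long.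

And the other new bond? The same structure holds N6-C2 at 2.45 Å, beside N6-C2 at 1.54 Å at the product end of the path. The blind forecast of 2.50 Å for N6-C2 at the transition state turned out 0.05 Å too long, which counts as a hit.

A distance leaves open how much bond is present at that distance. A second measure is needed, and its terms are these: bond orders are Wiberg bond orders in the IAO basis and charges are IAO charges, at B3LYP-D3(BJ)/def2-SVP. The two forming bonds show a bond order of 0.52 for N9-C3 at the transition state and a bond order of 0.22 for N6-C2. The bonds of the two partners have to be checked as well, and the saddle point has a bond order of 1.42 for N9-N8, a bond order of 1.35 for C3-C2 and a bond order of 2.21 for N8-N6.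

Where does the charge sit on the atoms that bond? For the carbon bearing the cyano groups, the comparison sets C2 with a charge of -0.06 e at the reactant end of the path beside C2 with a charge of -0.15 e at the transition state. For the nitrogen bearing the silyl group, it sets N9 with a charge of -0.54 e at the reactant end of the path beside N9 with a charge of -0.38 e at the transition state.

How far along the path does all this stand? N9-C3 stands at 53% of its change in bond order, and N6-C2 stands at 24% of its change in bond order. The two forming bonds have made 39% of their change in bond order on average, with a synchronicity of 0.63 at the transition state. The blind forecast that the transition state would be early holds: this is an early transition state.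

What does it cost to bring the partners into this geometry? The electronic distortion energy of partner B at B3LYP-D3(BJ)/def2-SVP in the gas phase, 10.4 kcal/mol, is smaller than that of partner A, 16.9 kcal/mol. Against that cost stands an electronic interaction energy of -16.9 kcal/mol between the two distorted partners at the transition state at B3LYP-D3(BJ)/def2-SVP in the gas phase.

What separates the two ends of the path in energy? The calculation arrives at a reaction energy of -10.6 kcal/mol at ωB97M-V/def2-TZVP//B3LYP-D3(BJ)/def2-SVP in the gas phase, in electronic energy, between the minima at the two ends of the path.

One question remains, the height of the saddle point itself, and a single method is a thin basis for answering it. The barrier in electronic energy above the complex of the two partners in the gas phase, always with the saddle point and the minima on both sides as optimised at B3LYP-D3(BJ)/def2-SVP, comes to 18.4 kcal/mol at B3LYP-D3(BJ)/def2-SVP, 17.9 kcal/mol at B3LYP-D3(BJ)/6-31G(d), 20.6 kcal/mol at B3LYP-D3(BJ)/def2-TZVP, 15.9 kcal/mol at PBE0-D3(BJ)/def2-SVP and 20.8 kcal/mol at ωB97M-V/def2-TZVP. The blind forecast of 12.0 kcal/mol for the barrier in electronic energy above the complex of the two partners at ωB97M-V/def2-TZVP//B3LYP-D3(BJ)/def2-SVP in the gas phase turned out 8.8 kcal/mol too low.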